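`O=c1o[cH:2][c:6](-c2ccccc2)[cH:1][cH:8]1.C[C:4]#[CH:3]`

Two bonds have to be made, C8-C4 and C2-C3, and the drawing shows none that breaks: `O=c1o[cH:2][c:6](-c2ccccc2)[cH:1][cH:8]1.C[C:4]#[CH:3]>>C[C:4]1=[CH:3][C@@H:2]2OC(=O)[C@H:8]1[CH:1]=[C:6]2c1ccccc1`. The step drawn here, read from left to right, is a Diels-Alder reaction of a 2-pyrone with an alkyne. In the ring of the pyrone `O=c1[cH:8][cH:1][c:6](-c2ccccc2)[cH:2]o1`, C2 is bonded to the ring oxygen, C8 to the carbonyl carbon, and C6 carries the phenyl group; C1 stands between C6 and C8. In the alkyne `[CH:3]#[C:4]C`, C4 carries the methyl group and C3 a hydrogen. The new bonds join C8 to the methyl-bearing carbon and C2 to the hydrogen-bearing one. Bonds of the ring shift as well: C1-C6 rises to a double bond, C6-C2 drops to a single bond and C8-C1 drops to a single bond. C4-C3, a triple bond in the alkyne, is a double bond in the drawn product `C[C:4]1=[CH:3][C@@H:2]2OC(=O)[C@H:8]1[CH:1]=[C:6]2c1ccccc1`. In that product, the ring oxygen and the carbonyl carbon remain as an ester bridge between C2 and C8, each of which now has four neighbours, and the phenyl group stays on C6.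

What the drawing leaves open is the height of the barrier, the place of the transition state on the path and the order in which the two new bonds change. Two conventions apply to what comes: barriers are counted from the complex of the two partners; unless something else is named they are given in electronic energy, in the gas phase, at B3LYP-D3(BJ)/def2-SVP, and the bond orders are of Wiberg's kind, in the IAO basis. The atoms to watch are C8 and C2 on the pyrone, C4 and C3 on the alkyne. Taking these atoms pair by pair, at 3% of the stretch of the path in which the bonds change the electronic energy at B3LYP-D3(BJ)/def2-SVP in the gas phase is 13.4 kcal/mol above the complex of the two partners, with C8-C4 at 2.75 Å (bond order 0.04), C2-C3 at 2.47 Å (0.08).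

Where does the transition state lie? The transition state lies at 36% of the stretch of the path in which the bonds change. How far have the bond changes come there? Judged by how far the bond changes have come at the transition state, 34% on average (under 40% early, over 60% late), the transition state is early; the per cent of the stretch says where it lies on the way, which is another measure. How high is that saddle point? The calculation gives a barrier in electronic energy above the complex of the two partners at B3LYP-D3(BJ)/def2-SVP in the gas phase that comes to 24.4 kcal/mol. Beside it stands a barrier in electronic energy above the complex of the two partners at ωB97M-V/def2-TZVP//B3LYP-D3(BJ)/def2-SVP in the gas phase that comes to 27.2 kcal/mol. Which of C8-C4 and C2-C3 is further along at this point? At the transition state, C2-C3 is further along than C8-C4. Do the two bonds change together or one after the other? Along the path C8-C4 lags behind C2-C3. Bond by bond, C2-C3 reaches half of its change at 40% of the stretch of the path in which the bonds change, and C8-C4 reaches half of its change at 57% of that stretch. The path has a single stage.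

Returning to C8-C4 and C2-C3, at 77% of the stretch of the path in which the bonds change the electronic energy at B3LYP-D3(BJ)/def2-SVP in the gas phase is 1.3 kcal/mol below the complex of the two partners, with C8-C4 at 1.99 Å (bond order 0.70), C2-C3 at 1.61 Å (0.91). The point at 77% of that stretch is not the path's end: its energy stands 30.8 kcal/mol above the minimum at the product end of the path. The calculation gives a reaction energy of -32.1 kcal/mol in electronic energy between the minima at the two ends of the path at B3LYP-D3(BJ)/def2-SVP in the gas phase.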